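Note to self, start with what sits on the reacting atoms in `COC(=O)[C:7](C#N)=[N+:1]=[N-:3].C[C:5]#[C:8]CO>>COC(=O)[C@:7]1(C#N)[N:1]=[N:3][C:8](CO)=[C:5]1C`: an ester group and a cyano group on C7, a methyl group on C5, a hydroxymethyl group on C8. The step drawn here, read from left to right, is a 1,3-dipolar cycloaddition of a diazo compound to an alkyne. The diazo compound `COC(=O)[C:7](C#N)=[N+:1]=[N-:3]` has no hydrogen on C7; its chain runs from C7 to N1 to the terminal N3, with a formal positive charge on N1 and a formal negative charge on N3. The alkyne `C[C:5]#[C:8]CO` is internal, with C5 and C8 as its two triple-bonded carbons and the hydroxyl group one carbon away from C8. Two bonds form: C7-C5 joins the diazo carbon to the methyl-bearing alkyne carbon, and N3-C8 joins the terminal nitrogen to the hydroxymethyl-bearing one. C7-N1 drops to a single bond, and C5-C8, triple in the alkyne, is a double bond in the product. The product `COC(=O)[C@:7]1(C#N)[N:1]=[N:3][C:8](CO)=[C:5]1C` is a ring of five atoms, in the order C7, N1, N3, C8, C5, and carries no formal charges. Its C7 is drawn as a stereocentre, bonded to the ester group, the cyano group, N1 and C5. Each barrier stands above the separated molecules; the barriers told here are electronic energies, all at B3LYP-D3(BJ)/def2-SVP; a solvent model enters by single points alone, on the geometries optimised in the gas phase. This step's barrier stands at 18.2 kcal/mol in a conductor-like polarizable continuum model of acetonitrile and at 17.8 kcal/mol in the SMD (solvation model based on density) continuum model of acetonitrile: a change of -0.4 kcal/mol. With 520 steps of this class counted, eight of ten shifts lie from -1.3 kcal/mol to -0.2 kcal/mol, around a median of -0.8 kcal/mol; this step, itself counted, lies within that span. For a further step that belongs to this class, take 0.8 kcal/mol off its barrier in the conductor-like model of acetonitrile to estimate the one in the SMD model of acetonitrile; the margin on that is 0.6 kcal/mol, the span's greatest distance from the median; such a margin leaves each model's own error aside; with 0.6 kcal/mol of margin on 0.8 kcal/mol, eight cases of ten share the sign of the shift, while its size runs from -1.3 kcal/mol to -0.2 kcal/mol. Carried out on this step, the rule gives 18.2 kcal/mol less 0.8 kcal/mol, that is 17.4 kcal/mol, while the SMD model of acetonitrile gives 17.8 kcal/mol, a distance of 0.4 kcal/mol, inside the margin; the barrier in the conductor-like model of acetonitrile, left as it is, lies just as far from the value computed in the SMD model of acetonitrile, 0.4 kcal/mol.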